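`C[C:9](=[O:6])/[CH:7]=[CH:5]\[O:1][CH:3]=O>>C/[C:9]([O:6][CH:3]=O)=[CH:7]/[CH:5]=[O:1]`

`C[C:9](=[O:6])/[CH:7]=[CH:5]\[O:1][C:3](=O)c1cccnc1>>C/[C:9]([O:6][C:3](=O)c1cccnc1)=[CH:7]/[CH:5]=[O:1]`

One class holds both reactions shown: taken from left to right as drawn, either one is a 1,5-shift of an acyl group between the two oxygens of an enol ester of a 1,3-dicarbonyl compound.

Both reactions share one frame: a methyl group on C9, the chain C9, C7, C5, with O6 on C9 and O1 on C5, and an acyl carbon C3 carrying its own carbonyl oxygen. The left-hand side of the hydrogen member and of the 3-pyridyl member is a ketone at C9 and an enol ester through O1, with C3 bonded to O1. The right-hand side of each is an aldehyde at C5 and an enol ester through O6, with C3 bonded to O6. For both members, O6-C3 is the new bond and O1-C3 is lost. C9-C7 rises to a double bond and C5-O1 rises to a double bond, while O6-C9 drops to a single bond and C7-C5 drops to a single bond. The one group that is changed is the substituent on C3: a hydrogen atom in the hydrogen member, a 3-pyridyl ring in the 3-pyridyl member, attached through a ring carbon. C3 is itself an atom whose bonds change, and the group sits directly on it on both sides.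

One definition serves both members: right-hand side less left-hand side, taken between the reactant and the product, each at its lowest located minimum; at neither level is a structure relaxed again: reactants and products stand as optimised at B3LYP-D3(BJ)/def2-SVP; only the level changes; the reaction energies stay electronic and in the gas phase; which member has the lower, that is the more negative, reaction energy is said only for differences above 1.0 kcal/mol.

At B3LYP-D3(BJ)/def2-SVP the reaction energy of the hydrogen member is 2.7 kcal/mol and that of the 3-pyridyl member 3.4 kcal/mol; neither is named as the lower, since 0.7 kcal/mol is too close to call.

The reaction energies at ωB97M-V/def2-TZVP are 2.7 kcal/mol (the hydrogen member) and 5.3 kcal/mol (the 3-pyridyl member); the two differ by 2.6 kcal/mol, with the hydrogen member the lower.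

Subtracting the hydrogen member's reaction energy from the 3-pyridyl member's gives the energy of a formal exchange: the 3-pyridyl member's reaction forwards, the hydrogen member's backwards.

The hydrogen member's reaction energy shifts by 0.0 kcal/mol between B3LYP-D3(BJ)/def2-SVP and ωB97M-V/def2-TZVP; the 3-pyridyl member's shifts by +1.9 kcal/mol; that takes the difference from +0.7 kcal/mol to +2.6 kcal/mol: a change of 1.9 kcal/mol.

From 234 reactions of this class 310 pairs were formed and counted: the median sizes are 0.3 kcal/mol for the shift of a reaction energy and 0.3 kcal/mol for the change of a difference; in eight pairs out of ten the change stays at 0.8 kcal/mol or less; a lower member is named at B3LYP-D3(BJ)/def2-SVP in 83 pairs; at ωB97M-V/def2-TZVP that member stays lower in 56, gives way in none, and the call is too close in 27; this pair was itself counted.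

If the pair is a new one of this class, take the difference as it stands at B3LYP-D3(BJ)/def2-SVP and use that value at ωB97M-V/def2-TZVP: eight pairs out of ten stay within 0.8 kcal/mol; in 56 of the 83 ranked pairs the lower member stays the same; single reaction energies are shifted no more than differences in this class: 0.3 kcal/mol against 0.3 kcal/mol in the median; the 0.8 kcal/mol reflects how the differences scatter, not how accurate either level is.

In this pair the difference changes by 1.9 kcal/mol, outside the rule's 0.8 kcal/mol; and a ranking is possible at ωB97M-V/def2-TZVP (the hydrogen member lower) but not at B3LYP-D3(BJ)/def2-SVP.

How often such an estimate holds was counted on some computed cases of the class; for further cases it may hold less often.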